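`FC(F)[C:2]#[N+:4][S-:5].C[C:3](C)=[CH:6]C1CC1>>C[C:3]1(C)[C:2](C(F)F)=[N:4][S:5][C@@H:6]1C1CC1`

`[CH:2]#[N+:4][S-:5].C[C:3](C)=[CH:6]C1CC1>>C[C:3]1(C)[CH:2]=[N:4][S:5][C@H:6]1C1CC1`

One class holds both reactions shown: taken from left to right as drawn, either one is a 1,3-dipolar cycloaddition of a nitrile sulfide to an alkene.

What both reactions share is the alkene `C[C:3](C)=[CH:6]C1CC1`, with two methyl groups on C3 and a cyclopropyl ring on C6, and the row of atoms C2, N4 and S5 in the nitrile sulfide. On the left-hand side of the difluoromethyl member stand `FC(F)C#[N+][S-]` and that alkene, as two separate molecules. On the left-hand side of the hydrogen member stand `C#[N+][S-]` and the same alkene. The right-hand sides are `CC1(C)C(C(F)F)=NS[C@@H]1C1CC1` for the difluoromethyl member and `CC1(C)C=NS[C@H]1C1CC1` for the hydrogen member. Each of these products is a single molecule with a new five-membered ring.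

In both reactions, C2-C3 forms and S5-C6 forms, and these two new bonds close the ring. C3-C6 drops to a single bond, and C2-N4, drawn triple on the left, is drawn double on the right. The formal plus on N4 and the formal minus on S5 are gone on the right.

The one group that is changed stands on C2: a difluoromethyl group in the difluoromethyl member, a hydrogen atom in the hydrogen member. On the left-hand side it is attached directly to C2, the carbon triply bonded to N4. On the right-hand side it is still attached directly to C2, now a ring atom bonded to C3 and doubly bonded to N4.

Either member's reaction energy is a difference between the separate, relaxed molecules of the two sides: right-hand side less left-hand side; structures are not part of the comparison: reactants and products are those optimised at B3LYP-D3(BJ)/def2-SVP for both levels; which member has the lower, that is the more negative, reaction energy is said only for differences above 1.0 kcal/mol; the reaction energies compared are electronic ones, for the gas phase.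

For the reaction energy at M06-2X/def2-TZVP the calculation returns -54.7 kcal/mol for the difluoromethyl member and -46.7 kcal/mol for the hydrogen member; the difference comes to 8.0 kcal/mol, and the lower value belongs to the difluoromethyl member.

At ωB97M-V/def2-TZVP, -60.6 kcal/mol is computed as the reaction energy of the difluoromethyl member, -52.1 kcal/mol as that of the hydrogen member, so that the difluoromethyl member lies 8.5 kcal/mol lower.

The hydrogen member's reaction energy less the difluoromethyl member's equals the energy of an exchange on paper, in which the hydrogen member's reaction runs forwards and the difluoromethyl member's backwards.

The difluoromethyl member's reaction energy shifts by -5.9 kcal/mol between M06-2X/def2-TZVP and ωB97M-V/def2-TZVP; the hydrogen member's shifts by -5.4 kcal/mol; the difference reads +8.0 kcal/mol at M06-2X/def2-TZVP and +8.5 kcal/mol at ωB97M-V/def2-TZVP and so changes by 0.5 kcal/mol.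

For this class the count runs over 1,143 pairs, which draw on 638 reactions: one reaction energy shifts by 6.0 kcal/mol and a pair's difference by 0.4 kcal/mol (median sizes); in eight pairs out of ten the difference changes by 0.8 kcal/mol at most; a lower member is named at M06-2X/def2-TZVP in 896 pairs; at ωB97M-V/def2-TZVP that member stays lower in 829, gives way in none, and the call is too close in 67; this pair was itself counted for the class.

Looking ahead to the next pair of this class, take the difference at ωB97M-V/def2-TZVP to be its value at M06-2X/def2-TZVP: within 0.8 kcal/mol of that value eight times out of ten; in 829 of the 896 ranked pairs the lower member stays the same; for a single reaction energy the median shift is 6.0 kcal/mol: at least twice a difference's 0.4 kcal/mol; the 0.8 kcal/mol reflects how the differences scatter, not how accurate either level is.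

This pair: a change of 0.5 kcal/mol in the difference, within the 0.8 kcal/mol that covers eight pairs in ten; the ranking is the same both times: the difluoromethyl member lies lower at M06-2X/def2-TZVP and at ωB97M-V/def2-TZVP.

How often such an estimate holds was counted on some computed cases of the class; for further cases it may hold less often.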